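`CC(C)C[C@@:4]1(C)[CH:9]=[CH:3][CH2:6]1`

Bonds to be made and broken, all among C4, C9, C3 and C6, read straight off this reaction: `CC(C)C[C@@:4]1(C)[CH:9]=[CH:3][CH2:6]1>>CC(C)C/[C:4](C)=[CH:9]/[CH:3]=[CH2:6]`. As drawn, from left to right, this step is an electrocyclic ring opening of a cyclobutene.

The reactant is a cyclobutene, its four-membered ring running C4, C9, C3, C6 and back to C4. The ring double bond is C9-C3, and C9 and C3 each carry one hydrogen. C6 is a methylene, bonded to C3 and C4. C4 is the one substituted ring carbon: it is quaternary, bearing a methyl group and an isobutyl group besides its two ring bonds. With four different neighbours, C4 is a stereocentre, drawn with a defined configuration.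

C4-C6 breaks, which opens the ring between the quaternary carbon and the methylene. C4-C9 rises to a double bond, C3-C6 rises to a double bond, and C9-C3 drops to a single bond. Between them, these are one bond broken and three changes of order. No pair of atoms that was unbonded in the reactant becomes bonded here.

The product is an open-chain conjugated diene, with new double bonds at C4-C9 and C3-C6. C4 now bears the methyl and isobutyl groups on a double bond and has stopped being a stereocentre, while C6 is a terminal methylene. The drawn geometry across C4-C9 places the methyl group cis to C3 and the isobutyl group trans to it.

Geometries from B3LYP-D3(BJ)/def2-SVP; on them electronic energies in the gas phase, barriers from the reactant at its lowest located minimum. -2.1 kcal/mol: by so much this step's barrier moves from B3LYP-D3(BJ)/def2-SVP, 35.9 kcal/mol, to B3LYP-D3(BJ)/def2-TZVP, 33.8 kcal/mol. Over 208 steps of the class, computed alike, that change has a median of -2.1 kcal/mol; its middle eight tenths run from -2.4 kcal/mol to -1.6 kcal/mol: this step lies inside that span. Add the class's median to a barrier at B3LYP-D3(BJ)/def2-SVP: in eight of ten or more of these steps the sum lay within 0.5 kcal/mol of the barrier at B3LYP-D3(BJ)/def2-TZVP; on a next step of the class allow for as much. Held against this step: the sum, 33.8 kcal/mol, lies 0.0 kcal/mol from the barrier at B3LYP-D3(BJ)/def2-TZVP, 33.8 kcal/mol: inside the allowance.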